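I read the ring as drawn: `CC(=O)OC[C:6]1=[C:3](C)[CH2:8][S@@:7](=O)[O:2][CH2:9]1`. C3 carries a methyl group. C6 carries a methylene arm that ends in an acetate ester. C3 and C6 share the ring double bond. C8 is a methylene group on C3, and it is bonded to S7. C9 is a methylene group on C6, and it is bonded to O2. S7 and O2 are bonded to each other, and S7 holds a second oxygen by a double bond. I walk round and count: C6, C3, C8, S7, O2, C9. That is a ring of six atoms. The methyl carbon stands outside the ring. The ester arm stands outside it too.

The other side of the arrow holds `CC(=O)OC[C:6]([C:3](C)=[CH2:8])=[CH2:9]` and `O=[S:7]=[O:2]`. As drawn, from left to right, this step is a retro-hetero-Diels-Alder loss of sulfur dioxide from a sultine to a diene.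

I compare the two sides. The methyl group is still on C3. The ester arm is still on C6. Two bonds must break: C8-S7 and C9-O2. The methyl group sits next to C8, the carbon whose bond to S7 breaks. The ester arm sits on C6, next to C9, the carbon whose bond to O2 breaks. C3-C6 drops to a single bond. C8-C3 rises to a double bond. C6-C9 rises to a double bond. O2-S7 rises to a double bond. S7 leaves with both its oxygens. I hold on to four carbons: C8, C3, C6, C9. They make up the chain of the diene, and C8 and C9 are its two methylene ends.

I set my terms now. Unless the sentence names something else, read every energy as electronic energy at B3LYP-D3(BJ)/def2-SVP in the gas phase and every barrier as measured from the minimum at the reactant end of the path. Charges are IAO charges and bond orders are Wiberg bond orders in the IAO basis.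

I start with C8-S7 and C9-O2. 1% into the stretch of the path in which the bonds change, the electronic energy at B3LYP-D3(BJ)/def2-SVP in the gas phase stands at 3.7 kcal/mol above the minimum at the reactant end of the path; C8-S7 is 1.95 Å long (bond order 0.75), C9-O2 is 1.47 Å long (0.88).

How high does the path climb from the reactant end? The calculation gives a barrier that comes to 17.1 kcal/mol above the minimum at the reactant end of the path, in electronic energy at B3LYP-D3(BJ)/def2-SVP in the gas phase. Beside it stands a barrier that comes to 20.9 kcal/mol above the minimum at the reactant end of the path, in electronic energy at ωB97M-V/def2-TZVP//B3LYP-D3(BJ)/def2-SVP in the gas phase.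

Where does the transition state lie? 40% of the stretch of the path in which the bonds change lies before the transition state. Judged by how far the bond changes have come at the transition state, 54% on average (under 40% early, over 60% late), the transition state is central; the per cent of the stretch says where it lies on the way, which is another measure. The path has a single stage.

I turn again to C8-S7 and C9-O2. 97% into the stretch of the path in which the bonds change, the electronic energy at B3LYP-D3(BJ)/def2-SVP in the gas phase stands at 8.9 kcal/mol above the minimum at the reactant end of the path; C8-S7 is 2.74 Å long (bond order 0.11), C9-O2 is 2.64 Å long (0.05).

The point at 97% of that stretch is not the path's end: its energy stands 2.9 kcal/mol above the minimum at the product end of the path. The step has a 6.0 kcal/mol reaction energy between the minima at the two ends of the path, in electronic energy at B3LYP-D3(BJ)/def2-SVP in the gas phase.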